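On the left of `CC(C)[C:1](/[CH:4]=[CH:5]\[CH:6]=[CH2:2])=[C:9]=O>>CC(C)[C:1]1=[CH:4][CH:5]=[CH:6][CH2:2][C:9]1=O`, an isopropyl group sits on C1, one of the two carbons of the ketene unit, and the other, C9, bears the oxygen atom and no hydrogen. As drawn, from left to right, this step is a six-electron ring closure of a dienylketene to a cyclohexa-2,4-dienone.

The reactant is an open-chain molecule. From C1, a chain of four carbon atoms runs through C4, C5 and C6 to C2. C4 and C5 share a double bond, drawn with C1 and C6 on the same side of it, and C6 and C2 share another double bond. C4, C5 and C6 each bear one hydrogen atom, and C2 is a methylene end with two. C1 bears no hydrogen atom: its three neighbours are the isopropyl group, C4 and C9. The two cumulated double bonds run from C1 through C9 to the oxygen atom. The atoms to be joined are C9, at the centre of the ketene unit, and C2, at the end of the chain.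

One bond forms, C9-C2, and no bond breaks. Along the carbon framework, C9-C1 drops to a single bond, C1-C4 rises to a double bond, C4-C5 drops to a single bond, C5-C6 rises to a double bond, and C6-C2 drops to a single bond. What is new in the product `CC(C)[C:1]1=[CH:4][CH:5]=[CH:6][CH2:2][C:9]1=O` is a six-membered ring of carbon atoms, closed by C9-C2: C9 is now a ring carbonyl carbon, C2 is a ring methylene carbon, and the isopropyl group remains on C1, now a ring atom.

Barriers from the reactant at its lowest located minimum, in electronic energy, in the gas phase, on geometries optimised at B3LYP-D3(BJ)/def2-SVP. 12.2 kcal/mol at B3LYP/def2-SVP, 10.4 kcal/mol at B3LYP-D3(BJ)/def2-SVP: this step's barrier moves by -1.8 kcal/mol between the two. That move has a median of -1.8 kcal/mol in its class (63 steps computed alike) and runs from -3.5 kcal/mol to -1.3 kcal/mol in eight of ten: this step lies inside that span. The barrier at B3LYP/def2-SVP with the class's median added came within 1.7 kcal/mol of the barrier at B3LYP-D3(BJ)/def2-SVP in eight of ten or more of these steps: allow for as much on a next step of the class. Tried on this step: 10.4 kcal/mol expected, 10.4 kcal/mol found at B3LYP-D3(BJ)/def2-SVP: off by 0.0 kcal/mol, inside the allowance.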